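Look first at what sits on the reacting atoms. The substrate `[H]/[N:5]=[C:7](\C)[CH:1]1O[C:2]1(C)C` has a ring of three atoms made of C1, an oxygen and C2. C2 carries two methyl groups, C1 carries one hydrogen and is joined to C7. C7 bears a methyl group and is double-bonded to N5, which has one hydrogen of its own. The second molecule is dihydrogen, `[H][H]`. The product is `C/[C:7]([NH2:5])=[CH:1]\O[CH:2](C)C`.

Which bonds have to change? Read them off the drawings. C2-Ha forms and N5-Hb forms. Ha-Hb breaks and C2-C1 breaks, which opens the small ring while the oxygen stays attached to both carbons. C7-N5 drops to a single bond, and C7-C1 rises to a double bond. The reacting atoms Hb, N5, C7, C1, C2 and Ha form a ring of six atoms at the transition state.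

What would you say with only the structures at hand? A forecaster reasoned that dihydrogen is strong and nonpolar and would have to be stretched and polarized by the substrate alone, so the barrier should be high. It reasoned that opening the small ring and the new conjugation should make the step release energy, and that this would keep the barrier from being prohibitive. The forecaster expected N5 to engage dihydrogen at the outset, so that Ha-Hb would be stretched before C2-Ha had formed to any real extent. It thought that delivery of Ha to C2 would lag and would be tied to the cleavage of C2-C1. The forecaster concluded that the path should therefore run in two stages through its single transition state. It pictured the transition state with dihydrogen partly split and the ring largely intact, and expected it to be central.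

Now walk the path. Two conventions come before anything else: by bond order is meant the Wiberg bond order in the IAO basis, and unless something else is named, an energy here is an electronic energy at B3LYP-D3(BJ)/def2-SVP in the gas phase, and a barrier is counted from the complex of the two partners.

Where do the two hydrogens stand relative to N5 and C2 on the reactant side? In the calculation, at 28% of the stretch of the path in which the bonds change the electronic energy at B3LYP-D3(BJ)/def2-SVP in the gas phase is 39.3 kcal/mol above the complex of the two partners, with C2-Ha at 1.96 Å (bond order 0.05), N5-Hb at 1.59 Å (0.16), Ha-Hb at 0.79 Å (0.81), C2-C1 at 1.65 Å (0.82).

How high is the top? The path passes over a barrier in electronic energy above the complex of the two partners at B3LYP-D3(BJ)/def2-SVP in the gas phase that comes to 60.1 kcal/mol. On the same geometry the second method gives a barrier in electronic energy above the complex of the two partners at ωB97M-V/def2-TZVP//B3LYP-D3(BJ)/def2-SVP in the gas phase that comes to 66.6 kcal/mol. On the height, the blind forecast of 52.0 kcal/mol for the barrier in electronic energy above the complex of the two partners at B3LYP-D3(BJ)/def2-SVP in the gas phase was 8.1 kcal/mol too low.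

And where on the path is that top? The transition state comes at 58% of the stretch of the path in which the bonds change. The blind forecast that the transition state would be central holds: judged by how far the bond changes have come, the transition state is central.

Go past the top now and look at the same four bonds again, above all at what is left between Ha and Hb and between the two ring carbons. The computed path shows that at 76% of the stretch of the path in which the bonds change the electronic energy at B3LYP-D3(BJ)/def2-SVP in the gas phase is 49.3 kcal/mol above the complex of the two partners, with C2-Ha at 1.31 Å (bond order 0.72), N5-Hb at 1.06 Å (0.83), Ha-Hb at 1.45 Å (0.08), C2-C1 at 1.80 Å (0.29).

Do the bonds at C2 keep pace with each other? Here the answer is that along the path C2-C1 and C2-Ha change together. For dihydrogen against the new bond at carbon, the blind forecast that Ha-Hb would change before C2-Ha along the path has the numbers leaning for it: the bond orders put Ha-Hb ahead, though the lead is not wide enough on every measure for a firm call. Concerning the overall form of the path, the forecast that the path would run in two stages does not hold: along the path the bonds change in one stage.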